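The groups at the reacting atoms can be read from the drawn step: `COC(=O)[CH:3]=[N+:6]=[N-:5].C[C:1](C1CC1)=[S:8]>>COC(=O)[C@H:3]1[N:6]=[N:5][C@@:1](C)(C2CC2)[S:8]1`. As drawn, from left to right, this step is a 1,3-dipolar cycloaddition of a diazo compound to a thiocarbonyl group. In the diazo ester, C3 carries one hydrogen and a methyl ester group, whose carbonyl carbon is its direct neighbour, and C3 is doubly bonded to N6. N6 bears the formal positive charge, and the terminal atom N5 bears the formal negative charge. In the thioketone, C1 carries a methyl group and a cyclopropyl group and is doubly bonded to S8. Two bonds join the molecules: C3-S8 forms, and N5-C1 forms. Between the atoms already bonded, C3-N6 drops to a single bond, and S8-C1 drops to a single bond. The product is a neutral five-membered ring with no formal charges, running C3, N6, N5, C1, S8, with its two adjacent nitrogen atoms joined by a double bond. It has two stereocentres as drawn. C3 bears hydrogen, the ester carbon, N6 and S8, while C1 bears the methyl carbon, a cyclopropyl carbon, N5 and S8. A barrier is counted from the separated molecules; a solvent model enters by single points alone, on the geometries optimised in the gas phase; the barriers told here are electronic energies, all at B3LYP-D3(BJ)/def2-SVP. This step's barrier is 6.9 kcal/mol in the gas phase and 8.1 kcal/mol in a conductor-like polarizable continuum model of toluene; that makes a shift of +1.2 kcal/mol. With 46 steps of this class counted, the median of the shifts is +0.9 kcal/mol, and +0.4 kcal/mol to +1.4 kcal/mol is the span of eight in ten; this step, itself counted, lies within that span. When a further step of the class is taken up, add 0.9 kcal/mol to the value in the gas phase, and the result estimates that step's barrier in the conductor-like model of toluene; the margin that goes with the estimate is 0.5 kcal/mol, the span's greatest distance from the median; what the margin covers is the shift's spread among the counted steps, not a model's error; with 0.5 kcal/mol of margin on 0.9 kcal/mol, eight cases of ten share the sign of the shift, while its size runs from +0.4 kcal/mol to +1.4 kcal/mol. On the present step 6.9 kcal/mol plus 0.9 kcal/mol comes out at 7.8 kcal/mol; in the conductor-like model of toluene the calculation finds 8.1 kcal/mol, a distance of 0.3 kcal/mol, inside the margin; without the 0.9 kcal/mol of the rule the gap is 1.2 kcal/mol.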